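What could the forecaster see, and what was hidden from it? It had the two drawn molecules, the bonds that change, and the method; no length, no energy and no bond order had been shown to it. To fix the names: partner A is `Cl[C:5]1=[CH:4][CH:9]=[CH:8]C1`, which bears C4, C5, C8 and C9, and partner B is `CO/[CH:1]=[CH:7]/C=O`, which bears C1 and C7. In partner A a chlorine stands on C5, one end of the four-carbon chain C5, C4, C9, C8 inside a five-membered ring. In partner B a methoxy group stands on C1 and an aldehyde group on C7. C5-C7 forms and C8-C1 forms, and the product is a bridged bicycle with the chlorine at a bridgehead.

Which of the two new bonds would be the shorter one at the saddle point? The forecaster reasoned that C5 and C7 both carry a substituent and would be reluctant to approach. It thought that the aldehyde group enlarges the orbital lobe on C1 across the double bond. C8-C1 was therefore expected to be the shorter contact, and C5-C7 was expected to be the longer one. How high should the barrier be? The forecaster reasoned that the methoxy group would damp what the aldehyde group does for partner B, and it thought that the chlorine on C5 would add to the cost. It expected a barrier somewhat above that of an unsubstituted pair. From its two guessed lengths the forecaster judged that the transition state would be central.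

What has to be known to test this? The geometry comes before anything else. In the optimised saddle point the reacting atoms form a ring of six atoms, in the endo arrangement with the aldehyde group s-cis to the reacting double bond beside it, and the contact at the chlorinated carbon is C5-C7 measuring 2.67 Å at the transition state. On that distance, the forecast of 2.45 Å for C5-C7 came out 0.22 Å too short. The other contact is C8-C1 measuring 1.91 Å. The forecast of 2.15 Å for C8-C1 came out 0.24 Å too long.

A length alone does not say how much bond is there, and for that a definition is needed: the charges are IAO charges and the bond orders are of Wiberg's kind, in the IAO basis, at B3LYP-D3(BJ)/def2-SVP. By that measure the bond order of C5-C7 at the transition state, 0.18, is smaller than that of C8-C1, 0.54. How far is each along its own way? C5-C7 has made 19% of its change in bond order at the transition state, while C8-C1 has made 57% of its change in bond order. Does charge pass between the molecules on the way? In the calculation partner A has given up 0.17 e of charge at the transition state. And the course of the path: the path has a single stage, and along the path C8-C1 changes before C5-C7.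

Where on the way from reactants to product does the saddle point stand? The quantity to ask for is the mean of the two new bonds: on average the two forming bonds stand at 38% of their change in bond order at the transition state. As to position, the blind forecast that the transition state would be central does not hold: the saddle point is early.

Only the height remains, and an energy means nothing until its convention is fixed: the level is ωB97M-V/def2-TZVP//B3LYP-D3(BJ)/def2-SVP in the gas phase and the energies are given in electronic energy, unless something else is named; a barrier is counted from the separated molecules. What does it cost to bring the two molecules into shape, and what comes back? At the level of the geometry, the 17.1 kcal/mol of electronic energy to distort partner A, the 19.0 kcal/mol of electronic energy to distort partner B and the electronic interaction energy of -23.3 kcal/mol between them add up to the barrier of 12.8 kcal/mol in electronic energy above the separated molecules at B3LYP-D3(BJ)/def2-SVP in the gas phase. How much depends on the method chosen? The barrier in electronic energy above the separated molecules in the gas phase, always with the saddle point and the minima on both sides as optimised at B3LYP-D3(BJ)/def2-SVP, comes to 12.8 kcal/mol at B3LYP-D3(BJ)/def2-SVP, 17.9 kcal/mol at B3LYP-D3(BJ)/def2-TZVP, 10.4 kcal/mol at PBE0-D3(BJ)/def2-SVP, 14.6 kcal/mol at PBE0-D3(BJ)/def2-TZVP and 19.2 kcal/mol at ωB97M-V/def2-TZVP. The blind forecast of 19.5 kcal/mol for the barrier in electronic energy above the separated molecules at ωB97M-V/def2-TZVP//B3LYP-D3(BJ)/def2-SVP in the gas phase came out 0.3 kcal/mol too high, which counts as a hit.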